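`CC/[CH:1]=[CH:8]/[CH:6]=[CH2:3].C=CC(=O)[CH:4]=[CH2:9]`

On the board we have an ethyl group on C1 and a carbonyl group on C4: `CC/[CH:1]=[CH:8]/[CH:6]=[CH2:3].C=CC(=O)[CH:4]=[CH2:9]>>C=CC(=O)[C@H:4]1[CH2:3][CH:6]=[CH:8][C@H:1](CC)[CH2:9]1`. C3 and C9 are bare methylene ends, and the carbonyl carbon on C4 carries a second vinyl group. C3-C4 and C1-C9 are the new bonds. C6-C8 rises to a double bond, while C3-C6, C8-C1 and C4-C9 each drop to a single bond. The product carries a ring of six atoms.

As drawn, from left to right, this step is a Diels-Alder reaction.

We follow the exo transition state, s-cis at the carbonyl group on C4, in which the reacting atoms form a ring of six.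

The forecaster reasoned that the ethyl group on C1 raises the nucleophilicity of the diene. The ketone was thought to make C9 the electron-poor end of the alkene. The forecaster expected the ethyl group to add some cost at the forming C1-C9 bond. For the overall energy, the forecaster reasoned that two pi bonds give way to two sigma bonds. It reasoned that the lost diene conjugation should trim the energy released, and that the lost conjugation of the reacting vinyl group with the carbonyl should trim it too.

Now we need a convention for the energies: here the level is ωB97M-V/def2-TZVP//B3LYP-D3(BJ)/def2-SVP in the gas phase, energies are told in electronic energy and a barrier is measured from the separated molecules, save where something else is named. The calculation arrives at a barrier of 15.4 kcal/mol above the separated molecules, in electronic energy at ωB97M-V/def2-TZVP//B3LYP-D3(BJ)/def2-SVP in the gas phase. The blind forecast of 22.0 kcal/mol for the barrier in electronic energy above the separated molecules at ωB97M-V/def2-TZVP//B3LYP-D3(BJ)/def2-SVP in the gas phase came out 6.6 kcal/mol too high.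

Let us walk along the kinds of energy. With the zero-point term we reach a barrier of 17.3 kcal/mol above the separated molecules, in electronic energy with zero-point energy at ωB97M-V/def2-TZVP//B3LYP-D3(BJ)/def2-SVP in the gas phase. Enthalpy brings us to a barrier of 16.5 kcal/mol above the separated molecules, in enthalpy at ωB97M-V/def2-TZVP//B3LYP-D3(BJ)/def2-SVP in the gas phase.

The free energy of activation is the free energy of the saddle point, with its vibrations, rotations and translations counted at a given temperature, minus the free energy of the starting point.

The harmonic treatment gives a barrier of 30.0 kcal/mol above the separated molecules, in free energy (harmonic, 1 atm) at ωB97M-V/def2-TZVP//B3LYP-D3(BJ)/def2-SVP in the gas phase. Treating the low modes after Grimme, we write down a barrier of 30.8 kcal/mol above the separated molecules, in free energy (low modes after Grimme, 1 atm) at ωB97M-V/def2-TZVP//B3LYP-D3(BJ)/def2-SVP in the gas phase. Moving the standard state, we arrive at a barrier of 28.1 kcal/mol above the separated molecules, in free energy (harmonic, 1 M) at ωB97M-V/def2-TZVP//B3LYP-D3(BJ)/def2-SVP in the gas phase. The matching Grimme entry is a barrier of 28.9 kcal/mol above the separated molecules, in free energy (low modes after Grimme, 1 M) at ωB97M-V/def2-TZVP//B3LYP-D3(BJ)/def2-SVP in the gas phase.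

Next we ask where the count begins. The two partners also form a complex, and from that minimum the saddle point stands at a barrier of 17.2 kcal/mol above the complex of the two partners, in electronic energy at ωB97M-V/def2-TZVP//B3LYP-D3(BJ)/def2-SVP in the gas phase. The same zero serves for free energy, with a barrier of 21.3 kcal/mol above the complex of the two partners, in free energy (harmonic, 1 M) at ωB97M-V/def2-TZVP//B3LYP-D3(BJ)/def2-SVP in the gas phase.

The gap between the two zeros has a number of its own. Counted from the complex of the two partners the barrier in electronic energy at B3LYP-D3(BJ)/def2-SVP in the gas phase is 3.4 kcal/mol higher than counted from the separated molecules. One caution: in a basis of this size each partner borrows the other's basis functions once the two are close, which lowers the complex and the transition state by a few kcal/mol against the separated molecules (basis-set superposition).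

Now we look at where the step leads. The path ends at a reaction energy of -42.3 kcal/mol between the minima at the two ends of the path, in electronic energy at ωB97M-V/def2-TZVP//B3LYP-D3(BJ)/def2-SVP in the gas phase. The geometry method gives a reaction energy of -39.1 kcal/mol between the minima at the two ends of the path, in electronic energy at B3LYP-D3(BJ)/def2-SVP in the gas phase. The relaxed molecules show a reaction energy of -45.1 kcal/mol between the separate, relaxed molecules of the two sides, in electronic energy at ωB97M-V/def2-TZVP//B3LYP-D3(BJ)/def2-SVP in the gas phase. The blind forecast of -36.0 kcal/mol for the reaction energy in electronic energy between the separate, relaxed molecules of the two sides at ωB97M-V/def2-TZVP//B3LYP-D3(BJ)/def2-SVP in the gas phase came out 9.1 kcal/mol too high.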